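`[C-:5]#[O+:9].C/N=[C:2](/N)[N:6](C)O`

Which bonds change when carbon monoxide meets a guanidine that carries a hydroxy group on one nitrogen, and how high is the barrier of that step?

At the reacting carbon C2 of the guanidine sit an amino group, a methylimino group joined by a double bond, and N6, which itself bears a methyl group and a hydroxy group; the reaction as drawn is `[C-:5]#[O+:9].C/N=[C:2](/N)[N:6](C)O>>C/N=[C:2](/N)[C:5](=[O:9])[N:6](C)O`. A class here gathers steps in which the same bonds change; in this step a carbon-carbon bond forms, a carbon-nitrogen bond forms, a carbon-nitrogen bond breaks and a carbon-oxygen triple bond becomes a double bond; its fellow members are steps that start from two molecules, from a public data set, recomputed here. In the steps of one class the same bonds change and the same ones share an atom; the members have at most 10 non-hydrogen atoms.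

The small molecule `[C-:5]#[O+:9]` is carbon monoxide: C5 and O9 share a triple bond, with the formal negative charge on C5 and the formal positive charge on O9. The other molecule, `C/N=[C:2](/N)[N:6](C)O`, holds no formal charge. Of the three nitrogen atoms on C2, N6 is the one that parts from it. The C5-C2 bond forms and the N6-C5 bond forms, while N6-C2 breaks, so C5 takes up a place between C2 and N6. The C5-O9 bond drops to a double bond. At the saddle point C2, C5 and N6 make up a three-membered ring, and O9 lies outside it. New in the product `C/N=[C:2](/N)[C:5](=[O:9])[N:6](C)O` is the carbonyl carbon C5, bearing O9 and bonded to both C2 and N6; neither C5 nor O9 carries a formal charge there.

The two barriers told here count from the separated molecules; in this class two molecules meet at the saddle point; all at B3LYP-D3(BJ)/def2-SVP, geometries and harmonic frequencies too, as ideal gases at 298.15 K and 1 atm each. A free energy of activation holds more than the electronic barrier: the changes in zero-point energy and thermal enthalpy, and the entropy change times minus the temperature. This step's barrier: 50.6 kcal/mol in electronic energy, 62.4 kcal/mol in free energy; the correction is +11.8 kcal/mol. By itself the entropy term is +12.0 kcal/mol: two molecules that moved freely are one unit at the saddle point, and that motion is now vibration. 66 steps of the class are counted: their median correction is +10.5 kcal/mol, and four of five run from +9.5 kcal/mol to +11.4 kcal/mol; this step's correction lies over that range. To estimate a further step of this class, add 10.5 kcal/mol to its electronic barrier and expect to be within 1.0 kcal/mol, as for at least four in five counted steps. Applied here the rule yields 61.1 kcal/mol, the calculation 62.4 kcal/mol; that leaves 1.3 kcal/mol, which is outside the margin. This step's electronic barrier is better taken from ωB97M-V/def2-TZVP, which on the same geometries gives 62.1 kcal/mol.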